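Look at what sits on and beside the reacting atoms in this step: `CO[C@H]1[C@H](C=O)[C@H:3]2[C:2](=O)[O:1][C@@H:6]1[CH:5]=[CH:7]2>>O=[C:2]=[O:1].CO[C@H]1[C@H](C=O)[CH:3]=[CH:7][CH:5]=[CH:6]1`. As drawn, from left to right, this step is a retro-Diels-Alder loss of carbon dioxide from the bicyclic adduct of a 2-pyrone and an alkene. What do you find at the two bridgeheads of `CO[C@H]1[C@H](C=O)[C@@H:3]2[CH:7]=[CH:5][C@H:6]1[O:1][C:2]2=O`? C3 bears the lactone carbonyl carbon C2 and one hydrogen, and its ring neighbour outside the lactone carries the formyl group. C6 bears the lactone oxygen O1 and one hydrogen, and its ring neighbour carries the methoxy group. The alkene bridge joins the same two bridgeheads, with C7 on C3, C5 on C6, and a double bond between C5 and C7. Which bonds go? C3-C2 breaks and C6-O1 breaks, and the lactone bridge leaves as carbon dioxide, `O=[C:2]=[O:1]`, where O1-C2 rises to a double bond. And what is new in the ring of `CO[C@@H]1[CH:6]=[CH:5][CH:7]=[CH:3][C@H]1C=O`? C3-C7 rises to a double bond, C5-C6 rises to a double bond, and C7-C5 drops to a single bond, leaving C3 and C6 each with one hydrogen and a place in a diene. On geometries from B3LYP-D3(BJ)/def2-SVP throughout: electronic energies in the gas phase, with barriers from the reactant at its lowest located minimum. From B3LYP-D3(BJ)/def2-SVP to ωB97M-V/def2-TZVP this step's barrier goes from 32.7 kcal/mol to 40.5 kcal/mol: by +7.8 kcal/mol. That move has a median of +6.9 kcal/mol in its class (244 steps computed alike) and runs from +6.3 kcal/mol to +7.3 kcal/mol in eight of ten: this step lies over the upper end of that span. For a next step computed alike expect the barrier at ωB97M-V/def2-TZVP within 0.6 kcal/mol of its barrier at B3LYP-D3(BJ)/def2-SVP plus the class's median: eight of ten or more of the counted steps lay inside. Taken as it is, this step's barrier at B3LYP-D3(BJ)/def2-SVP misses the one at ωB97M-V/def2-TZVP by 7.8 kcal/mol; once the median is added the distance is 0.9 kcal/mol (the sum: 39.6 kcal/mol): outside the allowance. None of the 244 steps counted is this step.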